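`CC/[CH:8]=[CH:2]/[CH:3]=[CH2:7].CO/[CH:6]=[CH:4]/C#N`

The question is what happens to the barrier and to the transition state when the ethyl group on C8 of the diene gives way to an ethylthio group. In the reaction as drawn, `CC/[CH:8]=[CH:2]/[CH:3]=[CH2:7].CO/[CH:6]=[CH:4]/C#N>>CC[C@H:8]1[CH:2]=[CH:3][CH2:7][C@@H:6](OC)[C@@H:4]1C#N`, the ethyl group sits on C8, a terminal carbon of the diene, and the dienophile `CO/[CH:6]=[CH:4]/C#N` carries a methoxy group on C6 and a cyano group on C4. The ethylthio member starts from the diene `CCS/[CH:8]=[CH:2]/[CH:3]=[CH2:7]`, with sulfur bound directly to C8, and from the same dienophile. Two bonds form, C7-C6 and C8-C4, and they close a six-membered ring. C3-C2 rises to a double bond, C2-C8 drops to a single bond, C7-C3 drops to a single bond and C6-C4 drops to a single bond. The group that is changed stands on an atom that gains a bond, and the other new bond lies at the opposite end of the diene.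

What does the swap do to the barrier, and does it touch both new bonds or one of them? The setting, unless another is named: electronic energy, ωB97M-V/def2-TZVP//B3LYP-D3(BJ)/def2-SVP, the gas phase, with a barrier measured from the separated molecules. Going from the ethyl member to the ethylthio member lowers the barrier in electronic energy above the separated molecules at ωB97M-V/def2-TZVP//B3LYP-D3(BJ)/def2-SVP in the gas phase by 1.7 kcal/mol, from 24.8 kcal/mol to 23.1 kcal/mol.

Now the transition states, each with a ring of six reacting atoms and each exo. By bond order is meant the Wiberg bond order in the IAO basis, by charge the IAO charge, at B3LYP-D3(BJ)/def2-SVP. The changed carbon is C8, and the bond to ask about there is C8-C4. In the calculation, C8-C4 at the transition state of the ethyl member, 2.36 Å, is shorter than that bond at the transition state of the ethylthio member, 2.61 Å. The opposite end of the diene carries C7-C6, and there C7-C6 at the transition state of the ethylthio member, 1.92 Å, is shorter than that bond at the transition state of the ethyl member, 2.06 Å. Which of the two bonds has come further in each member? C7-C6 is further along than C8-C4 at the transition state of the ethyl member, and at the transition state of the ethylthio member, C7-C6 is further along than C8-C4. And where on the path does each transition state stand? The transition state of the ethyl member is central, and the transition state of the ethylthio member is early.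

Turning to the atoms of C8-C4, the charge on C8 at the transition state of the ethylthio member, -0.22 e, is more negative than that at the transition state of the ethyl member, -0.07 e, and at its other carbon, the charge on C4 at the transition state of the ethylthio member, -0.30 e, is more negative than that at the transition state of the ethyl member, -0.27 e. At C7 and C6, the two members are about the same in the charge on C7 and the charge on C6, all at the transition state.

Where does each step end, with the products `CC[C@H]1C=CC[C@@H](OC)[C@@H]1C#N` and `CCS[C@@H]1C=CC[C@H](OC)[C@H]1C#N`? The reaction energy in electronic energy between the separate, relaxed molecules of the two sides at ωB97M-V/def2-TZVP//B3LYP-D3(BJ)/def2-SVP in the gas phase for the ethylthio member, -38.1 kcal/mol, is higher than that for the ethyl member, -40.0 kcal/mol. Beside the first comparison of barriers stands a second: the barrier in electronic energy above the separated molecules at B3LYP-D3(BJ)/def2-SVP in the gas phase for the ethyl member, 19.1 kcal/mol, is higher than that for the ethylthio member, 15.6 kcal/mol.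

Does the C8-C4 distance at the transition state go along with the barrier here? In this pair the lower barrier in electronic energy above the separated molecules at ωB97M-V/def2-TZVP//B3LYP-D3(BJ)/def2-SVP in the gas phase goes with the longer C8-C4 distance at the transition state.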